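`Cl[C:2]([CH:6]=[CH2:3])=[CH2:5]` carries a chlorine atom on C2, directly next to the methylene end C5; its other methylene end, C3, is bonded to C6, which carries one hydrogen. `C[C:9](C=O)=[CH2:8]` carries a methyl group and a formyl group on C9, and its methylene end is C8. The step as drawn is `Cl[C:2]([CH:6]=[CH2:3])=[CH2:5].C[C:9](C=O)=[CH2:8]>>C[C@:9]1(C=O)[CH2:5][C:2](Cl)=[CH:6][CH2:3][CH2:8]1`. As drawn, from left to right, this step is a Diels-Alder reaction. C3-C8 and C5-C9 are the two bonds that form, and a six-membered ring closes in which C9 holds both the methyl and the formyl group. C2-C5, C3-C6 and C8-C9 each drop to a single bond, and C6-C2 rises to a double bond.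

The saddle point and the minima on both sides were optimised at B3LYP-D3(BJ)/def2-SVP, and each other level is a single point on those geometries. At the saddle point the reacting atoms form a ring of six atoms, exo with the formyl group as reference and s-cis at the carbonyl group on C9. How high is the barrier of this step, and how far does the number differ from level to level? What reaction energy belongs to each level? The setting, unless another is named: electronic energy, B3LYP-D3(BJ)/def2-SVP, the gas phase, with a barrier measured from the separated molecules.

The levels are taken one functional after another, starting with the functional name of the optimisation level. Two single points belong to that name. In the first case, set against B3LYP-D3(BJ)/def2-SVP, B3LYP/6-31G(d)//B3LYP-D3(BJ)/def2-SVP raises the barrier, counted from the separated molecules, by 9.0 kcal/mol; both barriers are in electronic energy in the gas phase. In the second, set against B3LYP-D3(BJ)/def2-SVP, B3LYP-D3(BJ)/def2-TZVP//B3LYP-D3(BJ)/def2-SVP raises the barrier, counted from the separated molecules, by 3.8 kcal/mol; both barriers are in electronic energy in the gas phase. One level with a new functional name comes next: set against B3LYP-D3(BJ)/def2-SVP, PBE0-D3(BJ)/def2-TZVP//B3LYP-D3(BJ)/def2-SVP moves the barrier, counted from the separated molecules, by 0.9 kcal/mol: the two values count as about the same; both barriers are in electronic energy in the gas phase. Two levels remain. For the first of them, set against B3LYP-D3(BJ)/def2-SVP, ωB97M-V/def2-TZVP//B3LYP-D3(BJ)/def2-SVP raises the barrier, counted from the separated molecules, by 7.4 kcal/mol; both barriers are in electronic energy in the gas phase. For the other, set against B3LYP-D3(BJ)/def2-SVP, ωB97X-D/def2-TZVP//B3LYP-D3(BJ)/def2-SVP raises the barrier, counted from the separated molecules, by 7.4 kcal/mol; both barriers are in electronic energy in the gas phase. With the shifts told, the barriers themselves come in the same order: level after level on the same structures (the saddle point and the minima on both sides, from B3LYP-D3(BJ)/def2-SVP), the barrier in electronic energy above the separated molecules in the gas phase reads 12.5 kcal/mol at B3LYP-D3(BJ)/def2-SVP, 21.5 kcal/mol at B3LYP/6-31G(d), 16.3 kcal/mol at B3LYP-D3(BJ)/def2-TZVP, 13.4 kcal/mol at PBE0-D3(BJ)/def2-TZVP, 19.9 kcal/mol at ωB97M-V/def2-TZVP and 19.9 kcal/mol at ωB97X-D/def2-TZVP.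

Now the reaction energies, in the same order. The optimisation level itself gives a reaction energy of -42.9 kcal/mol at B3LYP-D3(BJ)/def2-SVP in the gas phase, in electronic energy, between the separate, relaxed molecules of the two sides. Next stands a reaction energy of -34.9 kcal/mol at B3LYP/6-31G(d)//B3LYP-D3(BJ)/def2-SVP in the gas phase, in electronic energy, between the separate, relaxed molecules of the two sides, then a reaction energy of -35.4 kcal/mol at B3LYP-D3(BJ)/def2-TZVP//B3LYP-D3(BJ)/def2-SVP in the gas phase, in electronic energy, between the separate, relaxed molecules of the two sides. The step then has a reaction energy of -47.1 kcal/mol at PBE0-D3(BJ)/def2-TZVP//B3LYP-D3(BJ)/def2-SVP in the gas phase, in electronic energy, between the separate, relaxed molecules of the two sides. The two remaining entries are a reaction energy of -44.5 kcal/mol at ωB97M-V/def2-TZVP//B3LYP-D3(BJ)/def2-SVP in the gas phase, in electronic energy, between the separate, relaxed molecules of the two sides and a reaction energy of -44.0 kcal/mol at ωB97X-D/def2-TZVP//B3LYP-D3(BJ)/def2-SVP in the gas phase, in electronic energy, between the separate, relaxed molecules of the two sides.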